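Let us take the bonds that have to change in `C[C:4]1=[N:3][C@H:8](C)[CH2:2]1>>C[C:4](/[N:3]=[CH:8]\C)=[CH2:2]`: C2-C8 breaks, C2-C4 rises to a double bond, N3-C8 rises to a double bond, and C4-N3 drops to a single bond.

As drawn, from left to right, this step is a four-electron ring opening of a 1-azetine.

We look at what we have drawn. The ring has four members, one of them nitrogen. C4 carries a methyl group, C8 carries a methyl group and a hydrogen, and C2 is a methylene with no further group on it. The one bond that breaks therefore joins that methylene carbon to the carbon bearing a methyl group and a hydrogen, and the open chain ends with C2 as a methylene end.

That leaves us with several open questions. How long is the breaking bond at the transition state? Do the three bonds that change their order keep pace with it? Does either end of the breaking bond take up charge? Does the path pause at an intermediate? And how high is the climb?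

We begin with the breaking bond, which shows a C2-C8 distance of 1.56 Å at the reactant end of the path. Next comes a C2-C8 distance of 2.17 Å at the transition state.

To say how far each bond has come, we need a measure, and here the bond orders are of Wiberg's kind, in the IAO basis and the charges are IAO charges, at B3LYP-D3(BJ)/def2-SVP. The breaking bond shows a C2-C8 bond order of 0.55 at the transition state, next to a C2-C4 bond order of 1.34. On the nitrogen we read an N3-C8 bond order of 1.35 and a C4-N3 bond order of 1.53. Put as progress, C2-C8 has covered 47% of the way to its product bond order.

Now to the two ends of the breaking bond. The methylene carbon carries a charge of -0.30 e on C2 at the reactant end of the path and then a charge of -0.38 e on C2 at the transition state. Its partner has a charge of 0.03 e on C8 at the reactant end of the path and then a charge of 0.08 e on C8 at the transition state.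

Where does this saddle point lie between ring and chain? The transition state is central, and the path runs in one stage.

We can now turn to the height of the climb. For the energies, the level is ωB97M-V/def2-TZVP//B3LYP-D3(BJ)/def2-SVP in the gas phase and the energies are given in free energy (harmonic, 1 M), unless something else is named; a barrier is counted from the minimum at the reactant end of the path. The calculation arrives at a barrier in free energy (harmonic, 1 M) above the minimum at the reactant end of the path at ωB97M-V/def2-TZVP//B3LYP-D3(BJ)/def2-SVP in the gas phase that comes to 40.7 kcal/mol.

Does a surrounding continuum move this climb? Going from the gas phase to a conductor-like polarizable continuum model of acetonitrile at B3LYP-D3(BJ)/def2-SVP, in electronic energy, moves the barrier, counted from the reactant at its lowest located minimum, by 0.6 kcal/mol, which counts as about the same. With the other model, going from the gas phase to the SMD (solvation model based on density) continuum model of acetonitrile at B3LYP-D3(BJ)/def2-SVP, in electronic energy, raises the barrier, counted from the reactant at its lowest located minimum, by 1.4 kcal/mol.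

And where does the step end? The open chain stands at the end of the path with a reaction energy in free energy (harmonic, 1 M) between the minima at the two ends of the path at ωB97M-V/def2-TZVP//B3LYP-D3(BJ)/def2-SVP in the gas phase that comes to -1.3 kcal/mol.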